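Begin with the reactant at its end of the path, where every bond still stands as drawn; the whole step reads `COC(=O)[C:6]1=[C:7](C(=O)N(C)C)[C@@H:2]2O[C@H:8]1[CH:3]=[CH:9]2>>COC(=O)[c:6]1[c:7](C(=O)N(C)C)[cH:2]o[cH:8]1.[CH:9]#[CH:3]`. The step drawn here, read from left to right, is a retro-Diels-Alder loss of an alkyne from a 7-oxanorbornadiene to a furan.

Take the left-hand structure atom by atom. C2 and C8 are the two bridgehead carbons, and the ring oxygen links them. C2 is bonded to C7 and C9, while C8 is bonded to C6 and C3. Two carbon bridges run between the bridgeheads, each with a double bond: C7-C6 on one side, C3-C9 on the other. The bridge with C7-C6 carries the substituents, the methyl ester group on C6 and the dimethylamide group on C7. C3 and C9 each carry one hydrogen, and so do C2 and C8.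

To reach the right-hand side, two bonds have to go: C2-C9 and C8-C3 break. C9 and C3 leave as the alkyne, with C3-C9 ending as a triple bond. The other part keeps the oxygen and both substituents and becomes the furan: C2-C7 and C6-C8 gain double-bond character, and C7-C6 drops to a single bond. The ring oxygen is bonded to C2 and C8 on both sides of the arrow.

The drawing leaves open how high the climb is and how the two breaking bonds share the work. Does the step go in one run, or is there a stop on the way? The path has a single stage.

For the numbers that come next, the level is B3LYP-D3(BJ)/def2-SVP in the gas phase and the energies are given in electronic energy, unless something else is named; a barrier is counted from the minimum at the reactant end of the path. Where a bond is graded, by bond order is meant the Wiberg bond order in the IAO basis, by charge the IAO charge.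

Now watch C2-C9 and C8-C3, the two bonds that have to go. 51% into the stretch of the path in which the bonds change, the electronic energy at B3LYP-D3(BJ)/def2-SVP in the gas phase stands at 37.8 kcal/mol above the minimum at the reactant end of the path; C2-C9 is 2.15 Å long (bond order 0.39), C8-C3 is 2.11 Å long (0.42).

How high is the top of the climb? The climb comes out as a barrier of 37.9 kcal/mol in electronic energy above the minimum at the reactant end of the path at B3LYP-D3(BJ)/def2-SVP in the gas phase. Next to it stands a barrier of 42.2 kcal/mol in electronic energy above the minimum at the reactant end of the path at ωB97M-V/def2-TZVP//B3LYP-D3(BJ)/def2-SVP in the gas phase.

Where on the path does the transition state lie? The transition state comes at 53% of the stretch of the path in which the bonds change. Judged by how far the bond changes have come, the transition state is late.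

Do C2-C9 and C8-C3 change together, or one after the other? At the transition state, C2-C9 and C8-C3 are about equally far along. Over the whole stretch, C2-C9 is half changed at 44% of the stretch of the path in which the bonds change, and C8-C3 is half changed at 47% of that stretch.

Go on to C9 and C3, the two carbons on their way out as the alkyne. 97% into the stretch of the path in which the bonds change, the electronic energy at B3LYP-D3(BJ)/def2-SVP in the gas phase stands at 23.3 kcal/mol above the minimum at the reactant end of the path; C2-C9 is 2.59 Å long (bond order 0.05), C8-C3 is 2.57 Å long (0.06). At 97% of that stretch the path is not yet at its end: the energy there lies 12.3 kcal/mol above the minimum at the product end of the path. The calculation gives an 11.0 kcal/mol reaction energy in electronic energy between the minima at the two ends of the path at B3LYP-D3(BJ)/def2-SVP in the gas phase.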